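What happens in `Nc1cc([NH2:1])[nH:4]c1>>Nc1c[c-]([NH3+:1])[n:4]c1`, and how far does its barrier depend on the kind of calculation used?

The bond to be made is N1-H4, and the bond to be broken is N4-H4. In this step, as in every member of its class, a hydrogen-nitrogen bond forms and a hydrogen-nitrogen bond breaks; the members are steps that start from one molecule, all from two public data sets and recomputed here. Membership goes by the changing bonds and by which of them share an atom, not by what else the molecule bears; the largest member has 10 non-hydrogen atoms.

Let us take the reactant as drawn. It is a pyrrole, a five-membered ring of four carbons and one nitrogen, and that ring nitrogen is N4. N4 carries H4 and is bonded to two ring carbons. One of these carbons bears an amino group whose nitrogen is N1, which carries two hydrogens. The other carries one hydrogen. Going on round the ring from the carbon that bears N1, the next carbon has one hydrogen, and the carbon beyond it bears a second amino group. The reactant has no formal charges. N1 and N4 are both bonded to the same ring carbon, and H4 passes between these two nitrogens, which are separated by that single atom. In the product, N4 has no hydrogen, while N1 bears three hydrogens, the former H4 among them, and a positive formal charge. The ring carbon between N1 and N4 now carries a negative formal charge, and the molecule as a whole is neutral.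

Electronic energies in the gas phase, barriers from the minimum at the reactant end of the path; both levels on geometries from B3LYP-D3(BJ)/def2-SVP. At B3LYP-D3(BJ)/def2-SVP this step's barrier is 52.0 kcal/mol, at ωB97M-V/def2-TZVP 53.0 kcal/mol: a move by +1.0 kcal/mol. The class's own record, 75 steps computed alike: a median move of +1.8 kcal/mol, eight of ten from -1.5 kcal/mol to +3.0 kcal/mol: this step lies inside that span. Here the allowance outweighs the class's median move, +1.8 kcal/mol; for a next step of this class computed alike, add the class's median to its barrier at B3LYP-D3(BJ)/def2-SVP and allow 3.3 kcal/mol either way for the barrier at ωB97M-V/def2-TZVP: the sum lay that near in eight of ten or more of the steps counted. For this step the sum of 52.0 kcal/mol and the median is 53.8 kcal/mol; the barrier at ωB97M-V/def2-TZVP is 53.0 kcal/mol, 0.8 kcal/mol away, within the allowance; without the median the distance is 1.0 kcal/mol. This step is one of the 75 steps counted.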